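Which bonds have to be made and broken on the way across `CC(=O)OC[C:7]([C:8](C)=[CH2:9])=[N+:6]=[N-:3]>>CC(=O)OC[C:7]1=[C:8](C)[CH2:9][N:3]=[N:6]1`? As drawn, from left to right, this step is a 1,5-electrocyclisation of a vinyldiazo compound to a 3H-pyrazole. You have one new bond to make, C9-N3. Start with the left side. What is the reactant? It is an open chain with a diazo unit on C7: N6 is doubly bonded to C7 and carries the formal plus charge, and N3, at the end, carries the formal minus charge. C7 also bears an acetoxymethyl group and is singly bonded to C8. C8 bears a methyl group and is doubly bonded to C9, a methylene end. Which atoms have to meet? N3 and C9, the two ends of that five-atom chain. Nothing breaks outright. Now the right side. C9-N3 closes a five-membered ring of C7, C8, C9, N3 and N6, and the formal charges are gone. In that ring, C8-C7 rises to a double bond, C9-C8 and N6-C7 drop to single bonds, and C9 is a ring methylene bonded to N3. The geometries come from B3LYP-D3(BJ)/def2-SVP; the barriers, electronic energies in the gas phase, count from the reactant at its lowest located minimum. This step's barrier is 24.4 kcal/mol at B3LYP-D3(BJ)/def2-SVP and 24.8 kcal/mol at B3LYP-D3(BJ)/def2-TZVP: it moves by +0.4 kcal/mol. The moves of 99 steps computed alike in its class have the median +0.1 kcal/mol; eight of ten moves range from -0.5 kcal/mol to +0.4 kcal/mol: this step lies at the upper edge of that span. Little comes from the class's median move, +0.1 kcal/mol, so look to the allowance; the B3LYP-D3(BJ)/def2-TZVP barrier of a next step computed alike is estimated from its B3LYP-D3(BJ)/def2-SVP barrier by adding the class's median, and 0.6 kcal/mol is the allowance: for eight of ten or more of the counted steps the allowance was enough. This step's own barriers, 24.4 kcal/mol at B3LYP-D3(BJ)/def2-SVP and 24.8 kcal/mol at B3LYP-D3(BJ)/def2-TZVP, differ by 0.4 kcal/mol; adding the median gives 24.5 kcal/mol and leaves 0.3 kcal/mol: within the allowance. This step is one of the 99 steps counted.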